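Bonds to account for in `C/[N+:7]([CH2-:2])=[CH:8]\C#N.CC(=O)[C:4](C)=[CH2:3]>>CC(=O)[C@:4]1(C)[C@H:8](C#N)[N:7](C)[CH2:2][CH2:3]1`: C8-C4 and C2-C3 are the new ones on the product side, and none is drawn as broken outright. As drawn, from left to right, this step is a 1,3-dipolar cycloaddition of an azomethine ylide to an alkene.

Notes on the left side, ylide: N7 carries the positive formal charge and a methyl group, C2 is a methylene end with the negative formal charge, and C8 is double-bonded to N7 and bears one hydrogen and the cyano group. Alkene partner: C3 is a methylene end, double-bonded to C4, and C4 bears a methyl group and an acetyl group.

Right side: one molecule with no formal charges, built on a five-membered ring of N7, C2, C3, C4 and C8. C4-C3 drops to a single bond, and so does N7-C8. In the product, C4 has four carbon neighbours: C3, C8, the methyl carbon and the acetyl carbon. C8 has N7, C4, the cyano carbon and its hydrogen. N7 has three carbon neighbours: C2, C8 and the methyl carbon. C4 and C8 are both drawn as stereocentres, with the configuration specified at each.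

One set of geometries, optimised at B3LYP-D3(BJ)/def2-SVP, serves both levels; reaction energies are differences between the separate, relaxed molecules of the two sides; the energies are electronic, in the gas phase. This step's reaction energy reads -43.3 kcal/mol at B3LYP/def2-SVP and -53.1 kcal/mol at B3LYP-D3(BJ)/def2-SVP: the reaction energy shifts by -9.8 kcal/mol. For this class (449 counted steps), the same change of level shifts the reaction energy by -8.0 kcal/mol in the median, by -9.3 kcal/mol to -6.5 kcal/mol in eight of ten; this step is among those counted and lies under that span. On a further step of the class, its reaction energy at B3LYP/def2-SVP less 8.0 kcal/mol stands for the one at B3LYP-D3(BJ)/def2-SVP; the margin is 1.5 kcal/mol (how far the span above reaches from its median); it is the shift's spread that the margin measures: how near either level comes to the true value is another matter. Worked on this step, -43.3 kcal/mol less 8.0 kcal/mol makes -51.3 kcal/mol; at B3LYP-D3(BJ)/def2-SVP the calculation gives -53.1 kcal/mol, 1.8 kcal/mol away, outside the margin. With the geometries unchanged, a better level, ωB97M-V/def2-TZVP, gives this step a reaction energy of -61.1 kcal/mol.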